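`C[SiH:5](C)[CH2:7][CH:2]=[O:3]>>C[SiH:5](C)[O:3][CH:2]=[CH2:7]`

`C[Si](C)(C)[C:2]([CH2:7][SiH:5](C)C)=[O:3]>>C[Si](C)(C)[C:2](=[CH2:7])[O:3][SiH:5](C)C`

Read from left to right, both reactions drawn here are of one class: each is a 1,3-shift of a silyl group from carbon to oxygen.

The single change between the two structures is the group on C2, the carbonyl carbon: the hydrogen member has a hydrogen there, and the trimethylsilyl member has a trimethylsilyl group. Each starting molecule has a dimethylsilyl group, whose silicon Si5 bears two methyl groups and one hydrogen. Si5 is joined through the methylene carbon C7 to C2, and C2 is double-bonded to O3. The hydrogen member starts from an aldehyde; the trimethylsilyl member starts from an acylsilane, with a second silicon bonded directly to C2. In both reactions, Si5-O3 forms and Si5-C7 breaks. C2-O3 drops to a single bond, and C7-C2 rises to a double bond. C2 is the middle atom of the chain C7-C2-O3: it forms and breaks no bond of its own, and it stands next to both atoms that exchange the bond to Si5. The varied group is thus attached to that middle atom. The products are silyl enol ethers, with the dimethylsilyl group on O3 and a methylene end at C7. C2 still carries its hydrogen in the one product and its trimethylsilyl group in the other.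

The zero of both barriers is the reactant at its lowest located minimum; a gap is called only where it is larger than 1.0 kcal/mol; the numbers compared are electronic energies in the gas phase; both levels are asked on one set of geometries, optimised at B3LYP-D3(BJ)/def2-SVP.

The hydrogen member's barrier stands at 35.0 kcal/mol and the trimethylsilyl member's at 33.0 kcal/mol at B3LYP-D3(BJ)/def2-SVP; the gap is 2.0 kcal/mol, and the lower barrier is the trimethylsilyl member's.

The hydrogen member comes to a barrier of 31.8 kcal/mol at ωB97M-V/def2-TZVP, the trimethylsilyl member to one of 29.1 kcal/mol; the gap is 2.7 kcal/mol, and the lower barrier is the trimethylsilyl member's.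

The change from B3LYP-D3(BJ)/def2-SVP to ωB97M-V/def2-TZVP moves the hydrogen member's barrier by -3.2 kcal/mol and the trimethylsilyl member's by -3.9 kcal/mol; the gap, the trimethylsilyl member's barrier less the hydrogen member's, goes from -2.0 kcal/mol to -2.7 kcal/mol: a move of 0.7 kcal/mol.

With 196 pairs of 185 reactions of this class counted, the same change of level moves a barrier by 3.4 kcal/mol in the median and a pair's gap by 0.4 kcal/mol, sizes without sign; eight of ten gaps move by 0.8 kcal/mol or less; among the 127 pairs with a called gap at B3LYP-D3(BJ)/def2-SVP the order is the same at ωB97M-V/def2-TZVP for 117, the other way round for none and too close to call for 10; this pair is one of those counted.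

For a further pair of this class, the gap at B3LYP-D3(BJ)/def2-SVP stands for the gap at ωB97M-V/def2-TZVP, give or take 0.8 kcal/mol in eight cases of ten; a barrier by itself moves by 3.4 kcal/mol in the median, at least twice as far as a gap (0.4 kcal/mol); how true either level is lies outside these numbers.

Here the gap moves by 0.7 kcal/mol and so lies within the 0.8 kcal/mol that eight of ten keep; and the order stands: the lower barrier is the trimethylsilyl member's at B3LYP-D3(BJ)/def2-SVP and at ωB97M-V/def2-TZVP.

How often such an estimate holds was counted on some computed cases of the class; for further cases it may hold less often.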